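`C[Si](C)(C)[C@:6]1(C)[CH:5]=[CH:2][O:8]1`

How high is the barrier of the step drawn below, and how far does that number differ from one level of theory to the next when the structures stay as they were optimised?

C6 carries a trimethylsilyl group and a methyl group, and it stands in a four-membered ring beside O8 and C5. C5 and C2 each carry one hydrogen and share the ring's double bond, and C2 is joined to O8. The reaction as drawn is `C[Si](C)(C)[C@:6]1(C)[CH:5]=[CH:2][O:8]1>>C[Si](C)(C)/[C:6](C)=[CH:5]\[CH:2]=[O:8]`. Read from left to right, O8-C6 breaks, O8-C2 rises to a double bond, C5-C6 rises to a double bond and C2-C5 drops to a single bond. In the product C6 keeps its methyl and trimethylsilyl groups, and C2 bears the hydrogen and the oxygen of an aldehyde group. As drawn, from left to right, this step is a four-electron ring opening of a 2H-oxete.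

The reactant, the saddle point and the product were optimised at B3LYP-D3(BJ)/def2-SVP in the gas phase, and every other level below is a single point on those structures. What does each single point do to the barrier? How high is the barrier at each level? And what reaction energy comes with each? What follows is electronic energy at B3LYP-D3(BJ)/def2-SVP in the gas phase wherever nothing else is named, with each barrier counted from the reactant at its lowest located minimum.

Two of the single points share a basis set, and they come first. For the first of these, going from B3LYP-D3(BJ)/def2-SVP to B3LYP/6-31G(d)//B3LYP-D3(BJ)/def2-SVP, in electronic energy in the gas phase, moves the barrier, counted from the reactant at its lowest located minimum, by 0.1 kcal/mol, which counts as about the same. For the second, going from B3LYP-D3(BJ)/def2-SVP to B3LYP-D3(BJ)/6-31G(d)//B3LYP-D3(BJ)/def2-SVP, in electronic energy in the gas phase, moves the barrier, counted from the reactant at its lowest located minimum, by 0.9 kcal/mol, which counts as about the same. A third single point stands next: going from B3LYP-D3(BJ)/def2-SVP to B3LYP-D3(BJ)/def2-TZVP//B3LYP-D3(BJ)/def2-SVP, in electronic energy in the gas phase, lowers the barrier, counted from the reactant at its lowest located minimum, by 1.8 kcal/mol. The remaining two close the series. With the fourth, going from B3LYP-D3(BJ)/def2-SVP to ωB97M-V/def2-TZVP//B3LYP-D3(BJ)/def2-SVP, in electronic energy in the gas phase, raises the barrier, counted from the reactant at its lowest located minimum, by 2.9 kcal/mol. With the fifth, going from B3LYP-D3(BJ)/def2-SVP to ωB97X-D/def2-TZVP//B3LYP-D3(BJ)/def2-SVP, in electronic energy in the gas phase, raises the barrier, counted from the reactant at its lowest located minimum, by 3.6 kcal/mol.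

The barrier itself comes next, in the same order of levels: keeping the structures of the saddle point and of the minima on both sides as B3LYP-D3(BJ)/def2-SVP gave them, the barrier in electronic energy above the reactant at its lowest located minimum in the gas phase is 20.1 kcal/mol at B3LYP-D3(BJ)/def2-SVP, 20.1 kcal/mol at B3LYP/6-31G(d), 19.2 kcal/mol at B3LYP-D3(BJ)/6-31G(d), 18.3 kcal/mol at B3LYP-D3(BJ)/def2-TZVP, 23.0 kcal/mol at ωB97M-V/def2-TZVP and 23.7 kcal/mol at ωB97X-D/def2-TZVP.

Now the two ends of the step. What energy separates the relaxed product from the relaxed reactant at these levels? At the level of the geometry the calculation finds a -28.3 kcal/mol reaction energy in electronic energy between the separate, relaxed molecules of the two sides at B3LYP-D3(BJ)/def2-SVP in the gas phase. The two single points that share a basis set come next, with a -28.3 kcal/mol reaction energy in electronic energy between the separate, relaxed molecules of the two sides at B3LYP/6-31G(d)//B3LYP-D3(BJ)/def2-SVP in the gas phase and a -28.7 kcal/mol reaction energy in electronic energy between the separate, relaxed molecules of the two sides at B3LYP-D3(BJ)/6-31G(d)//B3LYP-D3(BJ)/def2-SVP in the gas phase. The third single point has a -28.5 kcal/mol reaction energy in electronic energy between the separate, relaxed molecules of the two sides at B3LYP-D3(BJ)/def2-TZVP//B3LYP-D3(BJ)/def2-SVP in the gas phase. The series closes with a -23.1 kcal/mol reaction energy in electronic energy between the separate, relaxed molecules of the two sides at ωB97M-V/def2-TZVP//B3LYP-D3(BJ)/def2-SVP in the gas phase and a -23.9 kcal/mol reaction energy in electronic energy between the separate, relaxed molecules of the two sides at ωB97X-D/def2-TZVP//B3LYP-D3(BJ)/def2-SVP in the gas phase.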